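The forecaster thought at once of a fragmentation through a closed loop of atoms. The starting molecule is `C/[N:9]=[C:7](\C)[N:2](C)[NH:3][NH2:4]`. In it H4 stands on the terminal nitrogen N4, N4 is bonded to N3, N3 to N2, N2 to C7, and C7 carries the doubly bonded N9. The products as drawn are `C[NH:9]/[C:7](C)=[N:2]\C` and `[H]/[N:4]=[N:3]/[H]`. N9-H4 forms, N4-H4 breaks and N2-N3 breaks. The reacting atoms form a ring of six atoms at the transition state.

How high would the climb be? The forecaster reasoned that an N-H bond must be stretched while a single bond between two nitrogens gives way. It thought that this should cost a good deal of activation. The forecaster argued that N9 would take up the hydrogen readily and that the lone pairs along the chain would help. It expected a barrier under that of the all-carbon counterpart of this fragmentation.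

Where would the hydrogen stand? The forecaster pictured all changes going on at roughly one pace. It expected H4 to lie near the middle between N4 and N9, somewhat closer to N4. The forecaster reasoned that the bond to N4 would still be partly intact and that the cleavage of N2-N3 would trail a little. The transition state should on this reasoning be central.

Now the geometry from the calculation. The bond that gives up the hydrogen starts with N4-H4 at 1.03 Å at the reactant end of the path. The optimised saddle point has N4-H4 at 1.10 Å at the transition state. For this distance, the forecast of 1.22 Å for N4-H4 is 0.12 Å longer than the calculated value and counts as a hit.

What about the other side of the hydrogen? In the same structure one finds N9-H4 at 1.63 Å. The forecast of 1.38 Å for N9-H4 is 0.25 Å shorter than the calculated value.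

The third bond links the two fragments. It goes from N2-N3 at 1.40 Å at the reactant end of the path to N2-N3 at 2.29 Å at the transition state. The vibration that carries the molecule over the top has a single imaginary frequency of 341i cm-1.

What does the climb cost? A word on conventions comes in here: unless something else is named, an energy here is an electronic energy at M06-2X/def2-TZVP on geometries from B3LYP-D3(BJ)/def2-SVP in the gas phase, and a barrier is counted from the minimum at the reactant end of the path. The computed path leads over a 41.5 kcal/mol barrier in electronic energy above the minimum at the reactant end of the path at M06-2X/def2-TZVP//B3LYP-D3(BJ)/def2-SVP in the gas phase. On the height, the blind forecast of 32.0 kcal/mol for the barrier in electronic energy above the minimum at the reactant end of the path at M06-2X/def2-TZVP//B3LYP-D3(BJ)/def2-SVP in the gas phase lies 9.5 kcal/mol under the calculated value.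

How far have the bonds come at the top? For what is counted, the charges are IAO charges and the bond orders are of Wiberg's kind, in the IAO basis, at B3LYP-D3(BJ)/def2-SVP. For the hydrogen's two bonds, N9-H4 has covered 21% of the way to its product bond order at the transition state, and N4-H4 has covered 24% of the way to its product bond order. For the link between the fragments, N2-N3 has covered 71% of the way to its product bond order. The guess that the cleavage of N2-N3 would trail does not hold: it runs ahead of the hydrogen transfer. The changes are also less even in pace than the forecaster pictured. Over the whole set, the three forming and breaking bonds have made 39% of their change in bond order on average. As to the place of the saddle point on the path, the blind forecast that the transition state would be central does not hold: the saddle point is early.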